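Notes to self on the acetate elimination from `CC(=O)OCC[Se@](C)=O`. On seeing the structures, the forecaster pictured a syn elimination through a cyclic array in which the carbonyl oxygen of the ester reaches back for a hydrogen on the neighbouring carbon. The forecaster reasoned that a plain ester of this kind would face a high barrier, since the hydrogen would not be acidic and the ester oxygen would be a reluctant leaving group.

Then the substituent. The forecaster argued that the selenoxide group on the carbon giving up the hydrogen should stabilise negative charge building there, so the proton transfer should become easier. It reasoned that the alkene product would be conjugated with the selenoxide, and that this should pull the transition state down as well. The barrier was therefore expected to come out under that of an unactivated ester elimination, yet the forecaster thought it would stay high because of the cyclic hydrogen shift and the charge separation without a medium around it. For the geometry, the forecaster expected the bond to hydrogen to be clearly stretched and the carbon-oxygen bond to be elongated but still partly intact. The forecaster judged that both bonds would be roughly midway through their change, so the transition state should be called central.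

Now what the structures themselves say, with labels: `C[Se@](=O)[CH2:7][CH2:1][O:5][C:6](C)=[O:9]>>C[C:6]([OH:9])=[O:5].C[Se@](=O)[CH:7]=[CH2:1]`. The products are `C[C:6](=[O:5])[OH:9]` and `[CH2:1]=[CH:7][Se@](C)=O`. H7 sits on C7, the carbon that carries the selenium. C1 is the methylene carbon bonded to the ester oxygen O5, and O9 is the carbonyl oxygen on C6. H7-O9 forms, H7-C7 breaks and C1-O5 breaks. C7-C1 rises to a double bond, O5-C6 rises to a double bond, and C6-O9 drops to a single bond. The reacting atoms H7, C7, C1, O5, C6 and O9 close a ring of six atoms at the transition state.

Geometry at the saddle point comes next. The bond to hydrogen starts with an H7-C7 distance of 1.10 Å at the reactant end of the path, and the optimised saddle point has an H7-C7 distance of 1.40 Å at the transition state. The forecast of 1.40 Å for H7-C7 is exactly the calculated value and counts as a hit. On the receiving side the same structure shows an H7-O9 distance of 1.21 Å. The ester linkage starts with a C1-O5 distance of 1.43 Å at the reactant end of the path, and the calculation finds a C1-O5 distance of 1.88 Å at the transition state. For this carbon-oxygen distance, the forecast of 1.95 Å for C1-O5 is 0.07 Å longer than the calculated value and counts as a hit. The four atoms of the elimination define an angle H7-C7-C1-O5 of 9° at the transition state. The vibrational analysis yields a single imaginary frequency of 1517i cm-1; within that mode, H7-C7 makes up 52% of the stretching of the three forming and breaking bonds in the imaginary mode and H7-O9 makes up 47% of the stretching of the three forming and breaking bonds in the imaginary mode.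

How far along is each bond? A convention to fix beforehand: bond orders are Wiberg bond orders in the IAO basis and charges are IAO charges, at B3LYP-D3(BJ)/def2-SVP. In these terms H7-C7 has covered 56% of the way to its product bond order at the transition state, H7-O9 has covered 53% of the way to its product bond order, and C1-O5 has covered 51% of the way to its product bond order. The skeleton of the ring has C7-C1 with a bond order of 1.34, alongside O5-C6 with a bond order of 1.44 and C6-O9 with a bond order of 1.37. Averaged, the three forming and breaking bonds have made 53% of their change in bond order on average. Regarding the position of the saddle point on the path, the blind forecast that the transition state would be central holds: the transition state is central. Also worth noting for later: the path runs in one stage.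

Last, the energy. Convention for what comes: the level is ωB97M-V/def2-TZVP//B3LYP-D3(BJ)/def2-SVP in the gas phase and the energies are given in electronic energy, unless something else is named; a barrier is counted from the reactant at its lowest located minimum. The two products lie at a reaction energy in electronic energy between the separate, relaxed molecules of the two sides at ωB97M-V/def2-TZVP//B3LYP-D3(BJ)/def2-SVP in the gas phase that comes to 19.5 kcal/mol. The climb to the saddle point comes out as a barrier of 48.2 kcal/mol in electronic energy above the reactant at its lowest located minimum at ωB97M-V/def2-TZVP//B3LYP-D3(BJ)/def2-SVP in the gas phase. The blind forecast of 40.0 kcal/mol for the barrier in electronic energy above the reactant at its lowest located minimum at ωB97M-V/def2-TZVP//B3LYP-D3(BJ)/def2-SVP in the gas phase lies 8.2 kcal/mol under the calculated value.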